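Let me start with what the forecaster had. It had the drawn structures, the list of bonds that change, and the question. It had no number from any calculation.

I look at the same drawing. The reactant is `CC(=O)N(O)C(=O)O`. With labels it reads `C[C:1](=[O:3])[N:2](O)[C:6](=O)O`. N2 carries three things: the acetyl carbon C1, a hydroxyl group, and the carboxyl carbon C6. O3 is the carbonyl oxygen on C1. The product is `C/[C:1]([O:3][C:6](=O)O)=[N:2]\O`. There C6 hangs on O3.

I commit to the bookkeeping. C6-O3 forms. N2-C6 breaks. N2-C1 rises to a double bond. C1-O3 drops to a single bond. The reacting atoms are N2, C1, O3 and C6, so the ring at the transition state has four atoms.

Now the forecaster's reasoning. The forecaster pictured C6 sliding from nitrogen to oxygen across the amide unit. It reasoned that a ring of four atoms would force poor alignment of both partial bonds. It reasoned that amide delocalization would have to be partly given up on the way. The cost should therefore be high. The forecaster thought that some features would soften it. It thought that C6 would accept O3 readily, being flanked by a carbonyl and a hydroxyl group. It thought that the hydroxyl on N2 would help nitrogen to leave. It thought that the methyl on C1 would help O3 a little. The forecaster concluded that the barrier would stay high all the same.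

On position, the forecaster expected the step to cost some energy overall. It inferred that the transition state should sit in the middle of the coordinate. Both partial bonds should then be stretched to roughly like lengths. The forecaster expected the forming bond to be the longer of the two, because it thought the product bond would be the weaker, more polar one.

Now the calculation. Geometry comes before energy. N2-C6 starts from an N2-C6 distance of 1.43 Å at the reactant end of the path. The saddle point has lengths of 1.84 Å for C6-O3 and 1.88 Å for N2-C6 at the transition state. C6-O3 ends at a C6-O3 distance of 1.37 Å at the product end of the path. The saddle point carries a single imaginary frequency of 393i cm-1. As for the course, the path has a single stage.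

How far along is each bond? A convention is needed: by bond order is meant the Wiberg bond order in the IAO basis, by charge the IAO charge, at B3LYP-D3(BJ)/def2-SVP. The calculation gives C6-O3 with a bond order of 0.41 at the transition state and N2-C6 with a bond order of 0.42. In terms of progress, C6-O3 has made 40% of its change in bond order. Likewise, N2-C6 has made 59% of its change in bond order. On average the two forming and breaking bonds stand at 49% of their change in bond order. The two bonds of the amide frame come next. The calculation gives N2-C1 with a bond order of 1.51 and C1-O3 with a bond order of 1.31.

Now the energies. Another convention: energies are given in electronic energy at ωB97M-V/def2-TZVP//B3LYP-D3(BJ)/def2-SVP in the gas phase, unless something else is named, and a barrier is counted from the minimum at the reactant end of the path. For the climb, the same saddle point gives a barrier in electronic energy above the minimum at the reactant end of the path in the gas phase of 52.5 kcal/mol at B3LYP-D3(BJ)/def2-SVP, 52.4 kcal/mol at M06-2X/def2-TZVP and 50.6 kcal/mol at ωB97M-V/def2-TZVP. End to end, the calculation gives a reaction energy of 17.7 kcal/mol in electronic energy between the minima at the two ends of the path at ωB97M-V/def2-TZVP//B3LYP-D3(BJ)/def2-SVP in the gas phase.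

Now the verdicts, one at a time. On the forming bond: the blind forecast of 1.95 Å for C6-O3 at the transition state came out 0.11 Å too long, which counts as a hit. On the breaking bond: the forecast of 1.85 Å for N2-C6 came out 0.03 Å too short, which counts as a hit. On where the saddle point lies: the blind forecast that the transition state would be central holds: the transition state is central. On the height: the blind forecast of 39.0 kcal/mol for the barrier in electronic energy above the minimum at the reactant end of the path at ωB97M-V/def2-TZVP//B3LYP-D3(BJ)/def2-SVP in the gas phase came out 11.6 kcal/mol too low.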